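How far does the barrier of this step depend on the calculation behind it?

Start with the groups in the drawing: `CCC/C(C)=[C:1]1/[CH2:2][C:4](=O)[O:9]1>>CCCC(C)=[C:1]=[CH2:2].O=[C:4]=[O:9]`.

The step drawn here, read from left to right, is a loss of carbon dioxide from a 4-alkylidene beta-lactone to an allene.

The reactant is built on a four-membered ring. C1 carries the ring oxygen O9 and the ring methylene C2, and outside the ring it is double-bonded to a carbon that bears a methyl group and a propyl group. C2 holds two hydrogens and links C1 to C4. C4 is the carbonyl carbon of the lactone: it bears an exocyclic oxygen and is single-bonded to O9, and O9 links C4 back to C1. In the step, two bonds break, C2-C4 and O9-C1, and the ring opens into two molecules. C2-C1 rises to a double bond. C1 now bears two double bonds in the allene `[CH2:2]=[C:1]=C(C)CCC`, and C2 is its methylene end. C4-O9 rises to a double bond, and C4 now bears two double bonds to oxygen in `O=C=O`.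

Gas phase, electronic energies, barriers from the reactant at its lowest located minimum; the geometries come from B3LYP-D3(BJ)/def2-SVP.

From B3LYP-D3(BJ)/def2-SVP to B3LYP-D3(BJ)/def2-TZVP this step's barrier goes from 44.4 kcal/mol to 41.0 kcal/mol: by -3.4 kcal/mol.

In its class the 62 steps computed alike have a median move of -3.6 kcal/mol; eight of ten moves range from -4.0 kcal/mol to -2.8 kcal/mol: this step lies inside that span.

On a next step computed alike the B3LYP-D3(BJ)/def2-SVP barrier and the class's median together estimate the barrier that B3LYP-D3(BJ)/def2-TZVP would give, allowance 0.8 kcal/mol: it held in eight of ten or more of these steps.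

By themselves this step's two barriers differ by 3.4 kcal/mol; the sum with the median is 40.8 kcal/mol, 0.2 kcal/mol the distance left: within the allowance.

This step belongs to the 62 steps counted. With the geometries unchanged, a better level, ωB97M-V/def2-TZVP, gives this step a barrier of 48.5 kcal/mol.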